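`c1ccc([N+:3](=[CH2:8])[O-:6])cc1.FC(F)(F)C(F)(F)[CH:5]=[CH2:4]`

Keep your eye on two bonds today: C8-C4 and O6-C5 are the ones that have to be made, and you can find both in the reaction as drawn, `c1ccc([N+:3](=[CH2:8])[O-:6])cc1.FC(F)(F)C(F)(F)[CH:5]=[CH2:4]>>FC(F)(F)C(F)(F)[C@@H:5]1[O:6][N:3](c2ccccc2)[CH2:8][CH2:4]1`. The step drawn here, read from left to right, is a 1,3-dipolar cycloaddition of a nitrone to an alkene.

Take the partners one at a time. In `[CH2:8]=[N+:3]([O-:6])c1ccccc1`, N3 carries a formal positive charge and the phenyl ring, O6 carries a formal negative charge, and C8 is a methylene end, double-bonded to N3. In `[CH2:4]=[CH:5]C(F)(F)C(F)(F)F`, C4 is the methylene end, and C5 carries the pentafluoroethyl group and one hydrogen.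

Now join C8 to C4 and O6 to C5, and a ring closes. Count round it with me in `FC(F)(F)C(F)(F)[C@H:5]1[CH2:4][CH2:8][N:3](c2ccccc2)[O:6]1`: O6, N3, C8, C4, C5, and back to O6. That makes five ring atoms. C8-N3 drops to a single bond in the same step, and so does C4-C5. N3 keeps its phenyl ring, C5 keeps the pentafluoroethyl group, and the formal charges on N3 and O6 are gone in the drawn product. You now know which atoms are involved, so let's turn to the calculation. The transition state in this calculation is the exo one, with the reacting atoms in a ring of five.

Two conventions for the walk along the path: here the level is B3LYP-D3(BJ)/def2-SVP in the gas phase, energies are told in electronic energy and a barrier is measured from the complex of the two partners, save where something else is named. By bond order is meant the Wiberg bond order in the IAO basis. The path runs in one stage.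

Walking from the reactant end, where does the transition state lie? 44% of the stretch of the path in which the bonds change lies before the transition state. Look there at C8-C4 and O6-C5: the point at 44% of the stretch of the path in which the bonds change has an electronic energy at B3LYP-D3(BJ)/def2-SVP in the gas phase of 8.2 kcal/mol above the complex of the two partners, with 2.17 Å for C8-C4 (bond order 0.38), 2.24 Å for O6-C5 (0.27).

How high is the barrier, then? The climb comes out as an 8.2 kcal/mol barrier at B3LYP-D3(BJ)/def2-SVP in the gas phase, in electronic energy, above the complex of the two partners. Beside it stands a 12.2 kcal/mol barrier at ωB97M-V/def2-TZVP//B3LYP-D3(BJ)/def2-SVP in the gas phase, in electronic energy, above the complex of the two partners.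

How far have C8-C4 and O6-C5 come between them at the transition state? The two forming bonds have made 32% of their change in bond order at the transition state, on average: by that measure (under 40% early, over 60% late) it is early; where it lies on the way, in per cent of the stretch, is another measure.

Stay with the same two labels, C8-C4 and O6-C5, as you go on along the path: the point at 97% of the stretch of the path in which the bonds change has an electronic energy at B3LYP-D3(BJ)/def2-SVP in the gas phase of 21.3 kcal/mol below the complex of the two partners, with 1.57 Å for C8-C4 (bond order 0.96), 1.62 Å for O6-C5 (0.84). From the point at 97% of that stretch the energy has 9.7 kcal/mol yet to fall to the minimum at the product end of the path. The step has a -31.0 kcal/mol reaction energy at B3LYP-D3(BJ)/def2-SVP in the gas phase, in electronic energy, between the minima at the two ends of the path.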